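`CC(=O)OC[C@:2]1(C(F)(F)F)[CH2:5][C:1](=O)[O:4]1`

The carbon to watch in this lactone is C2, a ring carbon that carries two side groups: a trifluoromethyl group and a methylene bonded to the oxygen of an acetate ester. C2 also holds the ring oxygen O4 and the ring methylene C5. That gives four different groups on one carbon, and the drawing marks it as a stereocentre. Beside C5 stands C1, the lactone carbonyl carbon, and C1 closes the ring through O4. So the ring has four atoms, and its two hydrogens both stand on C5. The acetate ester stands outside the ring, joined to C2 through the side-chain methylene.

The reaction as drawn is `CC(=O)OC[C@:2]1(C(F)(F)F)[CH2:5][C:1](=O)[O:4]1>>CC(=O)OC[C:2](C(F)(F)F)=[O:4].O=[C:1]=[CH2:5]`.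

One molecule goes in and two come out: the ketone `CC(=O)OC[C:2](=[O:4])C(F)(F)F` and ketene, `[CH2:5]=[C:1]=O`. The C5-C2 bond breaks. The O4-C1 bond breaks as well. These are the two ring bonds that share no atom. C5-C1 rises to a double bond, and C2-O4 rises to a double bond. No new bond joins two atoms that were apart in the ring, so the ring simply comes open along those two cuts. O4 stays on C2 and becomes the ketone oxygen, C1 keeps its carbonyl oxygen, and C5 keeps both hydrogens. In the ketone C2 carries three groups and is a carbonyl carbon, with no stereocentre left. The trifluoromethyl group and the acetate arm stay on C2 as drawn.

What does it cost to cut this ring?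

Each number in a solvent rests on single points at the gas-phase geometries, in electronic energy at B3LYP-D3(BJ)/def2-SVP, and is set against the gas phase; the barrier is counted from the minimum at the reactant end of the path; up to 0.5 kcal/mol counts as about the same.

The calculation finds a barrier of 54.5 kcal/mol in the gas phase.

For acetonitrile, the conductor-like model lowers the barrier by 1.8 kcal/mol; SMD lowers it by 1.2 kcal/mol.

The ketene carries C1 and C5.

For toluene, the conductor-like model lowers the barrier by 1.0 kcal/mol; SMD lowers it by 0.4 kcal/mol: the second counts as about the same as in the gas phase.

The ketone carries C2 and O4.

In the conductor-like model the barrier comes out 0.8 kcal/mol lower in acetonitrile than in toluene.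

Charges are IAO charges.

The labelled atoms are the four ring atoms as drawn, C1, C2, O4 and C5; at them C5-C2 and O4-C1 break, and C5-C1 and C2-O4 each rise to a double bond.

At the transition state the labelled atoms bear 0.46 e more charge, signs aside, than at the reactant end of the path.

Of every 100 steps computed alike whose labelled atoms bear over 0.10 e more charge, signs aside, at the transition state, acetonitrile in the conductor-like model lowers the barrier in 64, leaves it about the same in 21 and raises it in 15: this step is one of the 64 with the lower barrier; in SMD acetonitrile lowers this step's barrier.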